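Read as drawn, the two reactants are `N[O:6][CH3:1]` and `C[C:3](C)=[CH:4]N`. In the former, the methyl carbon C1 is bonded to O6, and O6 carries an amino group on its other side. In the latter, C3 bears two methyl groups and is doubly bonded to C4, which carries one hydrogen and an amino group. The product `C[C:3](C)([O:6]N)[CH:4](N)[CH3:1]` is a single molecule. Setting the drawings side by side, C1-C4 forms, O6-C3 forms, C1-O6 breaks, and C3-C4 drops to a single bond. The four reacting atoms make up a ring of four at the transition state.

From the structures alone, the forecaster reasoned that a four-membered arrangement of this kind offers poor orbital matching and that the barrier should therefore be costly. It thought that the methyl group would have to sit between oxygen and carbon in a nearly trigonal shape, which should add to the cost. The forecaster argued that the amino group on C4 and the two methyl groups on C3 would ease the barrier in a polar sense, though it expected the penalty of the four-centre geometry to remain. For the geometry, the forecaster pictured O6 as already anchoring to C3, so that the bond from O6 to the methyl carbon should be stretched beyond its normal length. It judged C4 to be the weaker nucleophile of the two alkene carbons, so the new carbon-carbon contact was expected to remain long. By change in bond order, the forecaster expected the cleavage to be further advanced than the carbon-carbon bond formation.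

Bond orders (Wiberg, IAO basis) and IAO charges are ours, at B3LYP-D3(BJ)/def2-SVP on the geometries of the RGD1 data set. The saddle point and the energies are that set's own: electronic energies at B3LYP-D3/TZVP in the gas phase, each side as the set optimised it, each molecule on its own. The set assigned the saddle point to this reaction with a trained classifier, and it reports no path followed from it at a DFT level.

The optimised saddle point shows lengths of 2.42 Å for C1-C4 and 1.97 Å for O6-C3 and 2.13 Å for C1-O6 at the transition state. For the forming carbon-carbon contact, the forecast of 2.15 Å for C1-C4 was 0.27 Å too short. The forecast of 1.95 Å for C1-O6 was 0.18 Å too short. How far has each bond come in this one picture? The bond orders supply the shares: O6-C3 stands at 40% of its change in bond order, and O6-C3 and C1-C4 are about equally far along at the transition state. Turning to the methyl carbon's two partners: the blind forecast that C1-O6 would be further along than C1-C4 at the transition state holds: at the transition state, C1-C4 is less advanced than C1-O6; by the shares of their change, 59% for C1-O6 and 38% for C1-C4. The alkene bond keeps a C3-C4 bond order of 1.37. Across the ring, on average the three forming and breaking bonds stand at 46% of their change in bond order, and the saddle point is central.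

How high does this four-membered arrangement stand? The data set's energies yield a barrier above the separate reactants that comes to 65.4 kcal/mol. On that height, the blind forecast of 52.0 kcal/mol for the barrier was 13.4 kcal/mol too low. The comparison of the two sides comes out as a reaction energy that comes to -21.9 kcal/mol. For the back reaction the same energies imply an 87.3 kcal/mol reverse barrier above the product. A second calculation, at the more reliable ωB97M-V/def2-TZVP//B3LYP-D3(BJ)/def2-SVP and with each molecule at its lowest located minimum, gives this step a forward barrier of 78.7 kcal/mol.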